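`C[C:9]1=[CH:4][C@@H:2](c2ccncc2)[O:5]1>>C[C:9](/[CH:4]=[CH:2]/c1ccncc1)=[O:5]`

`CC(C)(C)[C@@H:2]1[CH:4]=[C:9](C)[O:5]1>>CC(C)(C)/[CH:2]=[CH:4]/[C:9](C)=[O:5]`

One class holds both reactions shown: taken from left to right as drawn, either one is a four-electron ring opening of a 2H-oxete.

One group is all that separates the two structures: the 4-pyridyl member carries a 4-pyridyl ring where the tert-butyl member carries a tert-butyl group. On the left-hand side of each reaction stands a four-membered ring of one oxygen and three carbons, with a carbon-carbon double bond in it. On the right-hand side stands an open-chain ketone with a carbon-carbon double bond in the chain. In both reactions O5-C2 breaks, which opens the ring. O5-C9, a single bond in the ring, rises to a double bond, the carbonyl of the ketone. C4-C2, also single on the left-hand side, rises to a double bond. C9-C4, the double bond of the ring, drops to a single bond. No bond joins two atoms that stand apart on the left-hand side. The changed group sits directly on C2, one of the atoms whose bonds change, on both sides of each reaction. On the left-hand side C2 is the ring carbon bonded to O5 and C4, and it bears that group and one hydrogen; on the right-hand side C2 is the end of the double bond to C4.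

The four reaction energies are computed at B3LYP-D3(BJ)/def2-SVP for the gas phase; right-hand side less left-hand side, taken between the reactant and the product, each at its lowest located minimum: that is either member's reaction energy; reaction energies are ranked with their signs, the more negative being the lower, and not ranked at 1.0 kcal/mol or less apart; reactants and products keep the structures optimised at B3LYP-D3(BJ)/def2-SVP, where their harmonic frequencies are computed as well; the conditions behind a free energy are an ideal gas at 1 atm for each molecule, and 298.15 K.

The 4-pyridyl member's reaction energy in electronic energy amounts to -30.8 kcal/mol, the tert-butyl member's to -25.9 kcal/mol: the 4-pyridyl member is lower in reaction energy by 4.9 kcal/mol.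

In free energy, -31.8 kcal/mol is computed as the reaction energy of the 4-pyridyl member, -27.3 kcal/mol as that of the tert-butyl member: the 4-pyridyl member is lower in reaction energy by 4.5 kcal/mol.

The tert-butyl member's reaction energy less the 4-pyridyl member's equals the energy of an exchange on paper, in which the tert-butyl member's reaction runs forwards and the 4-pyridyl member's backwards.

On going from electronic energy to free energy the reaction energy of the 4-pyridyl member shifts by -1.0 kcal/mol, the one of the tert-butyl member by -1.4 kcal/mol; the difference between the two changes by 0.4 kcal/mol, from +4.9 kcal/mol to +4.5 kcal/mol.

In this class, where 368 pairs of 264 reactions are counted, the median sizes are 1.4 kcal/mol for the shift of a reaction energy and 0.4 kcal/mol for the change of a difference; in eight pairs out of ten the change stays at 0.7 kcal/mol or less; of 303 pairs with a lower member in electronic energy, that member is still the lower in free energy in 290, the other one in none, and the call is too close in 13; this pair is part of that count.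

If a further pair from the class is to be judged, take the difference as it stands in electronic energy and use that value in free energy: eight pairs out of ten stay within 0.7 kcal/mol; of the 303 ranked pairs the ranking survives in 290; single reaction energies are shifted at least twice as much, 1.4 kcal/mol against 0.4 kcal/mol in the median; the counts compare one setting with the other and give no verdict on the harmonic treatment.

Carried over unchanged, this pair's difference would be off by 0.4 kcal/mol, within the 0.7 kcal/mol allowed; the ranking is the same both times: the 4-pyridyl member lies lower in electronic energy and in free energy.

How often such an estimate holds was counted on some computed cases of the class; for further cases it may hold less often.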